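On seeing these two structures, the forecaster thought of an alkyl group hopping from one carbon to its neighbour. Look at what is drawn. The reactant is `[H]/N=C(N)\[CH:6]=[C:8](\[NH2:7])[CH2:2]C` and the product is `[H]/N=C(/N)[CH:6]([C-:8]=[NH2+:7])[CH2:2]C`. The ethyl group hangs on C8 through its methylene carbon C2, and C8 also carries the amino nitrogen N7. Next door sits C6, which bears the amidine group. In the step C2-C8 breaks and C2-C6 forms. In the drawn product C8 has a formal negative charge and N7 a formal positive one.

What did the forecaster make of that product? It reasoned that a carbon left with only its amino neighbour for support would cost a great deal of energy. The forecaster argued that the conjugated chain of the reactant would be given up with nothing comparable in return. From there it reasoned that the transition state should look like the product, so a late one was expected.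

How would the ethyl group travel? The forecaster pictured a bridged arrangement in which C2 would be partly bonded to both carbons at once. It reasoned that an alkyl carbon should migrate poorly, since it would have no spare orbital to use during transit. The barrier, in the forecaster's view, would be the price of stretching a strong bond while building a weak one, and it thought that the energetic penalty of the product would come on top. The amino group and the amidine group were thought to help somewhat, but the forecaster judged that they would not make up for the lost conjugation. So a very high barrier was expected. And where would C2 sit in the bridge? The forecaster expected it to lie slightly closer to its destination, and it thought that the breaking bond should be stretched a bit further than the forming one.

Now you can turn to the calculation, beginning with the geometry of the saddle point. Three of the labelled atoms, C2, C6 and C8, make up a ring there, and N7 stands outside it. Take the forming bond to start with. The optimised structure has C2-C6 measuring 2.07 Å at the transition state, and this same bond ends as C2-C6 measuring 1.55 Å at the product end of the path. The blind forecast of 1.90 Å for C2-C6 at the transition state was 0.17 Å too short. What about the bond that is being given up? It starts as C2-C8 measuring 1.51 Å at the reactant end of the path, and the saddle point shows C2-C8 measuring 1.97 Å at the transition state. For this second distance, the forecast of 2.05 Å for C2-C8 was 0.08 Å too long, which counts as a hit. The guess that C2 would lie closer to its destination does not hold, though: at the saddle point the forming bond is longer than the breaking one.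

How far have the bonds come? A word on terms: by bond order is meant the Wiberg bond order in the IAO basis, by charge the IAO charge. By that count C2-C6 has made 46% of its change in bond order at the transition state, and C2-C8 has made 56% of its change in bond order. You can also note that on average the two forming and breaking bonds stand at 51% of their change in bond order, and that along the path the bonds change in one stage. On the place of the saddle point along the path: the blind forecast that the transition state would be late does not hold: this is a central transition state.

That leaves the energy, and you need the convention for it: unless something else is named, an energy here is an electronic energy at B3LYP-D3(BJ)/def2-SVP in the gas phase, and a barrier is counted from the minimum at the reactant end of the path. How high is the climb? The computed path has a 79.5 kcal/mol barrier in electronic energy above the minimum at the reactant end of the path at B3LYP-D3(BJ)/def2-SVP in the gas phase. The blind forecast of 62.0 kcal/mol for the barrier in electronic energy above the minimum at the reactant end of the path at B3LYP-D3(BJ)/def2-SVP in the gas phase was 17.5 kcal/mol too low.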